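We start at the reactant end of the path, before any bond has started to change, with a single open chain, `C=C(/C=C/COC/C=C/C)C(=O)OC`. The other end of the path is the bicyclic product `COC(=O)C1=C[C@@H]2COC[C@@H]2[C@@H](C)C1`. With labels on the reacting atoms, the step is `COC(=O)[C:1](=[CH2:6])/[CH:4]=[CH:2]/COC/[CH:5]=[CH:3]/C>>COC(=O)[C:1]1=[CH:4][C@@H:2]2COC[C@@H:5]2[C@@H:3](C)[CH2:6]1`. The step drawn here, read from left to right, is an intramolecular Diels-Alder reaction.

Walk along the chain from the ester end. The methyl ester group sits on C1, and C1 is double-bonded to C6, a terminal methylene carbon. C1 is also joined by a single bond to C4, and C4 is double-bonded to C2. These four carbons, C6, C1, C4 and C2, make up the diene, and the ester group stands on one of its inner carbons. C2 carries a methylene group, which leads through an ether oxygen and a second methylene group to C5. C5 is double-bonded to C3, and C3 bears a methyl group. The dienophile is this C3-C5 double bond, tied to the diene by a tether of three atoms that runs from C2 to C5. C4, C2 and C5 each carry one hydrogen, C3 carries one hydrogen beside its methyl group, and C6 carries two.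

Two bonds form. C6-C3 is a new bond between the methylene end of the diene and the carbon with the methyl group. C2-C5 is a new bond between the two carbons that hold the tether. Four bonds of the chain change order: C1-C4 rises to a double bond, C6-C1 drops to a single bond, C4-C2 drops to a single bond, and C3-C5 drops to a single bond.

The product holds a six-membered carbon ring with one double bond, fused to a five-membered ring of four carbons and one oxygen. The new bond C2-C5 is the one that the two rings share. The ester group stays on C1, now a carbon of the ring double bond, and the methyl group stays on C3, between C5 and C6. C2, C5 and C3 are stereocentres as drawn.

How far a bond has come means the share that it has made of its change in Wiberg bond order between the path's two ends; energies are electronic, at B3LYP-D3(BJ)/def2-SVP, in the gas phase, counted from the minimum at the reactant end of the path. 17.6 kcal/mol up to the saddle point, -40.9 kcal/mol from end to end of the path. At the saddle point C6-C3 measures 2.21 Å (bond order 0.37) and C2-C5 measures 2.36 Å (bond order 0.27). 32%: so far, on the mean, the two forming bonds have come at the saddle point; over 166 steps of the class, computed alike, the median is 35%, and the middle eight tenths run from 33% to 38%: this step lies at the lower edge of that span, within a point of its end. Halved at the median of their reaction energies, -36.3 kcal/mol, these steps show a median of 34% at the saddle points of the more downhill half and of 37% in the other half: in this class the bonds have come less far at the saddle points of the more downhill steps; this step is of the more downhill half. Its class beside two others computed alike, in the order of their median reaction energies; each gives that median and the median of how far the bonds have come at the saddle points: this step's own class, 166 steps: -36.3 kcal/mol, 35%; 2,117 steps of the kind a Claisen-type [3,3]-sigmatropic rearrangement of an allyl vinyl or allyl aryl ether, sulfide or amine: -16.3 kcal/mol, 44%; 90 steps of the kind a retro-Diels-Alder loss of an alkyne from a 7-oxanorbornadiene to a furan: +11.2 kcal/mol, 60%. Eight of ten or more of the steps of this step's class keep within 3 points of its median; allow for as much on a next step of the class; less far the more downhill that next step is.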